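Look first at the groups next to the metal in the copper complex and its aryl bromide partner: `COC(=O)c1c(N)oc2c[c:6]([Br:4])c([OH:2])cc12.[Cu:3]<-1(<-[n]2c(-c3[n]1cccc3)cccc2)[N:1]1C(CCC1)=[O:5]>>[Cu:3]<-1([Br:4])(<-[n]2ccccc2-c2[n]1cccc2)([N:1]1C(CCC1)=[O:5])[c:6]1cc2c(c(c(N)o2)C(OC)=O)cc1[OH:2]`. What holds Cu3 at the start? In the starting complex Cu3 holds bipyridine and a deprotonated pyrrolidinone. In the drawing an arrow marks a bond for which the ligand gives both electrons. The aryl bromide is a benzene ring fused to a furan ring, and the furan carries an amino group and a methyl ester. How do the partners stand to each other? At the start the two molecules lie together as a single complex; at the start the aryl halide lies beside the complex and is not bound to Cu3, so the barrier holds its whole approach. And which bonds change? In the drawing Cu3-C6 and Cu3-Br4 form, and C6-Br4 breaks. The change drawn is an oxidative addition of an aryl halide to a neutral copper complex. The complex was computed as a singlet at all three points. The neural network potential OrbMol v2 yielded both geometries and energies. Keep two atoms in view as you read on: H2 sits on the hydroxyl group beside C6, and O5 is the carbonyl oxygen of the pyrrolidinone.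

The forecaster was given the structures, the type of step, the method and a remark on the start, and no number. The forecaster judged the bipyridine and the anionic nitrogen N1 an electron-rich set that favoured insertion into C6-Br4, yet it reasoned that copper held its filled shell tightly and resisted giving up electron density, which made the step costly. It expected the hydroxyl group and the amino-bearing fused furan to push electrons into the ring and make C6-Br4 a poor acceptor, with the ester offering only slight, remote relief. It reasoned that H2 probably bonded to O5 in the starting minimum, and that this contact lowered the reference energy and had to be distorted or partly lost as the ring turned to present C6 to the metal. The forecaster judged that this contact called for a slightly raised barrier. The forecaster judged the crowded product uphill despite its strong Cu3-C6 and Cu3-Br4 bonds, given the energetic metal centre and the lost bond to bromine. It expected a late saddle, with Cu3-C6 already near its final length and Br4 beginning to shift onto the metal.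

Now turn to the calculation. OrbMol v2 imitates ωB97M-V/def2-TZVPD; a small network trained at this level on similar steps corrected the electronic energies. The electronic energies hold no zero-point energy. Barriers count from the starting minimum, as gas-phase electronic energy. The step costs a 34.0 kcal/mol barrier. The barrier counts from one conformer and arrangement of the partners, and a lower one may exist. On the barrier the forecaster named 31.0 kcal/mol, which is 3.0 kcal/mol too low. And the end of the step? The second minimum sits 29.1 kcal/mol above the first. That leaves a return barrier of 4.9 kcal/mol. The guess of 13.0 kcal/mol for the end minus the start ended up 16.1 kcal/mol too low.

What does the saddle look like? C6-Br4 runs from 1.89 Å through 2.28 Å at the transition state to 2.89 Å; the guess for C6-Br4 at the saddle, 2.22 Å, was 0.06 Å too short. Cu3-C6 is 2.04 Å at the saddle and 1.90 Å in the product form; on Cu3-C6 at the transition state the forecaster named 1.99 Å, which is 0.05 Å too short. At the saddle point Cu3-Br4 is 2.33 Å, in the product form 2.29 Å. The angle C6-Cu3-Br4 is 62° at the saddle point and 87° in the product form. Cu3-N1 is 1.99 Å at the saddle and 1.90 Å in the product form, and the angle N1-Cu3-C6 is 95° in the transition structure and 86° in the product form. And the contact between H2 and O5? At the saddle point the distance H2···O5 comes to 1.5 Å; it is 1.6 Å in the reactant form and 1.9 Å in the product form. By this distance, the guess that the contact would be partly lost on the way to the saddle did not hold. One nitrogen of the chelating ligand is held only loosely by copper once this step has ended.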